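Notes to self on the ring closure `C/[C:6](O)=[N:1]\[C:4](O)=[N:8]\N>>C[C:6]1(O)[N:8](N)[C:4](O)=[N:1]1`. Start with what sits where in `C/[C:6](O)=[N:1]\[C:4](O)=[N:8]\N`. C6 carries a methyl group and a hydroxyl group and is double-bonded to N1. N1 is singly bonded to C4, which carries the other hydroxyl group and is double-bonded to N8. N8 bears the terminal amino group. The chain of reacting atoms therefore reads C6, N1, C4, N8, with the two ends unconnected.

In the product `C[C:6]1(O)[N:8](N)[C:4](O)=[N:1]1` those ends are joined: C6-N8 forms. C6-N1 drops to a single bond, C4-N1 rises to a double bond, and C4-N8 drops to a single bond. C6 then has four single bonds, keeping its methyl and hydroxyl groups, and N8 still holds its amino group. At the saddle point the reacting atoms form a ring of four atoms.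

The saddle point and the minima on both sides were optimised at B3LYP-D3(BJ)/def2-SVP; every other level named below is a single point on those structures.

Questions to keep open. How high is the barrier at the level of the geometries? What does the dispersion term do to it? What does each change of level do to it? And what does the closure cost between the two minima?

Convention before any number: energies are given in electronic energy at B3LYP-D3(BJ)/def2-SVP in the gas phase, unless something else is named, and a barrier is counted from the minimum at the reactant end of the path.

Shifts come ahead of the barriers. On the dispersion term: at B3LYP-D3(BJ)/def2-SVP, in electronic energy, the D3(BJ) dispersion term moves the barrier, counted from the minimum at the reactant end of the path, by 0.2 kcal/mol, which counts as about the same. On the next level: in electronic energy in the gas phase, the change from B3LYP-D3(BJ)/def2-SVP to M06-2X/def2-TZVP//B3LYP-D3(BJ)/def2-SVP moves the barrier, counted from the minimum at the reactant end of the path, by 1.0 kcal/mol, which counts as about the same. On the remaining one: in electronic energy in the gas phase, the change from B3LYP-D3(BJ)/def2-SVP to ωB97M-V/def2-TZVP//B3LYP-D3(BJ)/def2-SVP lowers the barrier, counted from the minimum at the reactant end of the path, by 2.9 kcal/mol.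

Now the barriers themselves, same order of levels: keeping the structures of the saddle point and of the minima on both sides as B3LYP-D3(BJ)/def2-SVP gave them, the barrier in electronic energy above the minimum at the reactant end of the path in the gas phase is 32.2 kcal/mol at B3LYP-D3(BJ)/def2-SVP, 32.4 kcal/mol at B3LYP/def2-SVP, 31.3 kcal/mol at M06-2X/def2-TZVP and 29.3 kcal/mol at ωB97M-V/def2-TZVP.

Reaction energies get their own paragraph. At the level of the geometries the closure comes with a 24.6 kcal/mol reaction energy in electronic energy between the minima at the two ends of the path at B3LYP-D3(BJ)/def2-SVP in the gas phase. Leaving the dispersion term out, the calculation has a 25.1 kcal/mol reaction energy in electronic energy between the minima at the two ends of the path at B3LYP/def2-SVP//B3LYP-D3(BJ)/def2-SVP in the gas phase. The next single points give a 20.3 kcal/mol reaction energy in electronic energy between the minima at the two ends of the path at M06-2X/def2-TZVP//B3LYP-D3(BJ)/def2-SVP in the gas phase. The final entry is an 18.7 kcal/mol reaction energy in electronic energy between the minima at the two ends of the path at ωB97M-V/def2-TZVP//B3LYP-D3(BJ)/def2-SVP in the gas phase.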